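One bond has to be made and one broken in `[H]/N=[C:9]1/C[CH:1]=[C:2](N)[NH:6]1>>[H]/N=[C:9]1/C[C@@H:1]1/[C:2](N)=[N:6]/[H]`: C9-C1 forms and N6-C9 breaks. Steps of two public data sets, computed anew, with the same pattern of forming, breaking and order-changing bonds between the same elements make up its class.

What is the reactant? The molecule `[H]/N=[C:9]1/C[CH:1]=[C:2](N)[NH:6]1` is an uncharged ring of five atoms: C9, an unlabelled methylene carbon, C1, C2 and N6. C9 carries an imino group outside the ring, with one hydrogen on its nitrogen, and C9 is joined to N6 and to the methylene carbon. C1 carries one hydrogen and is double-bonded to C2. C2 carries an amino group and is joined to N6, which carries one hydrogen.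

What links the two ends of the bond to be made? C9 and C1 are both joined to the methylene carbon, which takes no part in the bond changes. The other way round the ring, a chain runs from C9 through N6 and C2 to C1.

What becomes of the bonds along that chain? N6-C9 breaks, as said. N6-C2 rises to a double bond, and C2-C1 drops to a single bond. At the saddle point the reacting atoms C9, C1, C2 and N6 form a ring of four atoms.

What is new in the product? The molecule `[H]/[N:6]=[C:2](\N)[C@H:1]1C/[C:9]1=N/[H]` has a ring of three carbon atoms, closed by C9-C1 through the methylene carbon, and the ring of five atoms is gone. C9 now bears the imino group and C1 as ring partner. C1 now bears its hydrogen and, outside the ring, C2, which holds the amino group and a double bond to N6. N6 keeps its hydrogen. The product is drawn with a defined configuration at C1.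

Geometries from B3LYP-D3(BJ)/def2-SVP; on them electronic energies in the gas phase, barriers from the minimum at the reactant end of the path. -0.1 kcal/mol: by so much this step's barrier moves from M06-2X/def2-TZVP, 68.9 kcal/mol, to ωB97M-V/def2-TZVP, 68.8 kcal/mol. Among the 196 steps of its class computed alike the median move is -1.6 kcal/mol; between -2.2 kcal/mol and 0.0 kcal/mol lie eight of ten: this step lies inside that span. Add the class's median to a barrier at M06-2X/def2-TZVP: in eight of ten or more of these steps the sum lay within 1.6 kcal/mol of the barrier at ωB97M-V/def2-TZVP; on a next step of the class allow for as much. For this step the sum is 67.3 kcal/mol and the barrier at ωB97M-V/def2-TZVP 68.8 kcal/mol: 1.5 kcal/mol apart, within the allowance; taken as it is, the barrier at M06-2X/def2-TZVP misses that at ωB97M-V/def2-TZVP by 0.1 kcal/mol; this step is itself among the 196 steps counted.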